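`[H]/N=[C:5](\[C:2](=O)O)[CH:4](C)[N:3](C)C`

How does the carboxyl group of this imine end up on the dimethylamino nitrogen, and how high is the climb on the way there?

Let us start with the drawing and leave the energies aside for now. C5 is the imine carbon. It holds the imine nitrogen, which carries one hydrogen, and it has two carbon neighbours. One neighbour is C2, the carbon of the carboxyl group, with its carbonyl oxygen and its hydroxyl oxygen. The other neighbour is C4, which bears a hydrogen, a methyl group and the nitrogen N3. N3 carries two methyl groups of its own. So N3 and C2 are attached to two adjacent carbons, C4 and C5, and the drawn reactant has no ring and no formal charge.

Here is the reaction as drawn: `[H]/N=[C:5](\[C:2](=O)O)[CH:4](C)[N:3](C)C>>C[CH:4]=[C:5]=N.C[N:3](C)[C:2](=O)O`. Compare the two sides atom by atom. One molecule gives two, and nothing is added or lost. The small product keeps the methyl group on C4 and the nitrogen with its hydrogen on C5. The other product has C2, with both of its oxygens, attached to N3. Reading the labels, N3-C2 forms, while C2-C5 breaks and C4-N3 breaks. C4-C5 gains double-bond character. At the transition state the reacting atoms form a ring of four atoms, made up of N3, C2, C5 and C4.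

What would one expect from the drawing alone? The forecaster reasoned that a tertiary amine would be a decent nucleophile and that the carboxyl carbon would be electrophilic. N3 should then move onto C2 as the opening motion of the path. Only once that new bond was substantially formed would C2-C5 stretch. C4-N3 was expected to break last, since the loss of nitrogen from C4 would need the new pi system between C4 and C5 to be forming. N3-C2 should therefore change before C4-N3. The forecaster pictured two stages: a bond-making stage, then a double cleavage. The forecaster judged the products to be uphill of the reactant, with an energetic cumulene set against a stable conjugated imino acid. The transition state should therefore lie late and look like the products, with C4-N3 largely broken. The forecaster reasoned from the four-centre arrangement and its charge separation to a figure for the barrier.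

With those expectations on the table, we can walk along the path. A word on conventions: unless something else is named, an energy here is an electronic energy at B3LYP-D3(BJ)/def2-SVP in the gas phase, and a barrier is counted from the minimum at the reactant end of the path. The bond orders are of Wiberg's kind, in the IAO basis and the charges are IAO charges.

Keep your eye on three bonds: N3-C2, which must form, and C2-C5 and C4-N3, which must go. Take a point partway up the climb and read all three. 49% into the stretch of the path in which the bonds change, the electronic energy at B3LYP-D3(BJ)/def2-SVP in the gas phase stands at 51.6 kcal/mol above the minimum at the reactant end of the path; N3-C2 is 1.65 Å long (bond order 0.62), C2-C5 is 1.53 Å long (0.86), C4-N3 is 1.91 Å long (0.75).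

Now find the top of the climb and read the same bonds there. Where does the transition state lie? The transition state lies at 72% of the stretch of the path in which the bonds change. 72% into the stretch of the path in which the bonds change, the electronic energy at B3LYP-D3(BJ)/def2-SVP in the gas phase stands at 68.0 kcal/mol above the minimum at the reactant end of the path; N3-C2 is 1.53 Å long (bond order 0.83), C2-C5 is 1.78 Å long (0.54), C4-N3 is 2.27 Å long (0.28). The forecast that C4-N3 would break last does not hold: here it is already further broken than C2-C5. As for position, the blind forecast that the transition state would be late holds: judged by how far the bond changes have come, the transition state is late.

How high is that top? The climb comes out as a barrier in electronic energy above the minimum at the reactant end of the path at B3LYP-D3(BJ)/def2-SVP in the gas phase that comes to 68.0 kcal/mol. Beside it stands a barrier in electronic energy above the minimum at the reactant end of the path at ωB97M-V/def2-TZVP//B3LYP-D3(BJ)/def2-SVP in the gas phase that comes to 73.5 kcal/mol. On the height of the climb, the blind forecast of 45.0 kcal/mol for the barrier in electronic energy above the minimum at the reactant end of the path at B3LYP-D3(BJ)/def2-SVP in the gas phase was 23.0 kcal/mol too low.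

Do the bonds change together or one after the other? N3-C2 reaches half of its change at 47% of the stretch of the path in which the bonds change, and C2-C5 reaches half of its change at 74% of that stretch. Along the path N3-C2 changes before C2-C5. Turning to the shape of the path, the blind forecast that the path would run in two stages does not hold: along the path the bonds change in one stage. The forecast that N3-C2 would change before C4-N3 along the path has the numbers leaning in its favour: they put N3-C2 ahead on the climb, though not by enough on every measure for a firm call.

One more stop remains, on the far side of the top of the climb. Look there at what joins N3 to C2, and at what is left between C2 and C5 and between C4 and N3. 99% into the stretch of the path in which the bonds change, the electronic energy at B3LYP-D3(BJ)/def2-SVP in the gas phase stands at 33.0 kcal/mol above the minimum at the reactant end of the path; N3-C2 is 1.40 Å long (bond order 1.06), C2-C5 is 2.38 Å long (0.04), C4-N3 is 2.53 Å long (0.01). The point at 99% of that stretch is not the path's end: its energy stands 30.5 kcal/mol above the minimum at the product end of the path. The step has a 2.5 kcal/mol reaction energy in electronic energy between the minima at the two ends of the path at B3LYP-D3(BJ)/def2-SVP in the gas phase.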